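Notes to self, reading the drawing of `O=[N+]([O-])[C@H]1C[C@H:1]2[CH:2]=[N:9][C@@H:5]1[N:4]=[N:3]2>>O=[N+]([O-])[C@H]1C[CH:1]=[CH:2][N:9]=[CH:5]1.[N:3]#[N:4]`: C1 has the methylene carbon and C2 as neighbours, C5 has N9 and the carbon bearing the nitro group, and N3 and N4 form the double-bonded bridge between C1 and C5. C2 and N9 share a carbon-nitrogen double bond.

The step drawn here, read from left to right, is a retro-Diels-Alder loss of dinitrogen from the bicyclic adduct of an azine and an alkene.

C1-N3 and N4-C5 break, and N3 and N4 leave as dinitrogen. C1-C2 rises to a double bond, C5-N9 rises to a double bond, and N9-C2 drops to a single bond.

From these structures one would expect a strongly favoured step. The forecaster reasoned that the triple bond of dinitrogen and the conjugated ring should pay for it. The forecaster argued that the two breaking bonds were weak. It thought the developing conjugation would ease the climb. The forecaster judged that the nitro group would only slightly affect the barrier.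

So how high is the climb? Unless something else is named, an energy here is an electronic energy at ωB97M-V/def2-TZVP on geometries from B3LYP-D3(BJ)/def2-SVP in the gas phase, and a barrier is counted from the reactant at its lowest located minimum. On that footing the calculation gives a barrier of 10.8 kcal/mol in electronic energy above the reactant at its lowest located minimum at ωB97M-V/def2-TZVP//B3LYP-D3(BJ)/def2-SVP in the gas phase. The blind forecast of 21.0 kcal/mol for the barrier in electronic energy above the reactant at its lowest located minimum at ωB97M-V/def2-TZVP//B3LYP-D3(BJ)/def2-SVP in the gas phase was 10.2 kcal/mol too high.

That bare number is only one way of quoting this saddle point. Zero-point energy is the vibrational energy that a molecule retains in its lowest vibrational state. The first correction brings a barrier of 8.8 kcal/mol in electronic energy with zero-point energy above the reactant at its lowest located minimum at ωB97M-V/def2-TZVP//B3LYP-D3(BJ)/def2-SVP in the gas phase.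

Enthalpy is the next kind, and here the calculation has a barrier of 9.1 kcal/mol in enthalpy above the reactant at its lowest located minimum at ωB97M-V/def2-TZVP//B3LYP-D3(BJ)/def2-SVP in the gas phase.

Free energy comes next, as a barrier of 8.4 kcal/mol in free energy (harmonic, 1 atm) above the reactant at its lowest located minimum at ωB97M-V/def2-TZVP//B3LYP-D3(BJ)/def2-SVP in the gas phase. Treating the low modes differently brings a barrier of 8.5 kcal/mol in free energy (low modes after Grimme, 1 atm) above the reactant at its lowest located minimum at ωB97M-V/def2-TZVP//B3LYP-D3(BJ)/def2-SVP in the gas phase.

The standard state is the last switch in this series. With the other one, the harmonic figure is a barrier of 8.4 kcal/mol in free energy (harmonic, 1 M) above the reactant at its lowest located minimum at ωB97M-V/def2-TZVP//B3LYP-D3(BJ)/def2-SVP in the gas phase.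

Now keep the structures and swap the functional. With the saddle point and the minima on both sides kept as optimised at B3LYP-D3(BJ)/def2-SVP, the barrier in electronic energy above the reactant at its lowest located minimum in the gas phase comes to 7.1 kcal/mol at B3LYP-D3(BJ)/def2-SVP, 6.6 kcal/mol at B3LYP/6-31G(d), 10.3 kcal/mol at M06-2X/6-31G(d), 12.1 kcal/mol at ωB97X-D/def2-SVP and 10.8 kcal/mol at ωB97M-V/def2-TZVP.

Taking one pair, in electronic energy in the gas phase, the change from B3LYP-D3(BJ)/def2-SVP to M06-2X/6-31G(d)//B3LYP-D3(BJ)/def2-SVP raises the barrier, counted from the reactant at its lowest located minimum, by 3.2 kcal/mol.

Solvent goes last. First comes this: going from the gas phase to the SMD (solvation model based on density) continuum model of toluene at B3LYP-D3(BJ)/def2-SVP, in electronic energy, raises the barrier, counted from the reactant at its lowest located minimum, by 1.3 kcal/mol. Then, going from the gas phase to the SMD (solvation model based on density) continuum model of acetonitrile at B3LYP-D3(BJ)/def2-SVP, in electronic energy, raises the barrier, counted from the reactant at its lowest located minimum, by 2.5 kcal/mol.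

Where does the step lead? The path ends with a reaction energy in electronic energy between the minima at the two ends of the path at ωB97M-V/def2-TZVP//B3LYP-D3(BJ)/def2-SVP in the gas phase that comes to -35.0 kcal/mol. The calculation also gives a reaction energy in electronic energy between the separate, relaxed molecules of the two sides at ωB97M-V/def2-TZVP//B3LYP-D3(BJ)/def2-SVP in the gas phase that comes to -34.2 kcal/mol. The blind forecast of -52.0 kcal/mol for the reaction energy in electronic energy between the separate, relaxed molecules of the two sides at ωB97M-V/def2-TZVP//B3LYP-D3(BJ)/def2-SVP in the gas phase was 17.8 kcal/mol too low.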